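A: Take the drawn structures: `O=C1C(=CCO1)CCC1[C@@]2(CC[C@H]([C@]([C@H]2CCC=1C=O)(C[OH:5])C)O)C.[n+:1]1([C:8](=O)C)ccc(cc1)N(C)C.C(C)(C([O-:7])=O)C>>[C@@]1(C)(C[O:5][C:8](C)=O)[C@H]2CCC(C=O)=C([C@@]2(CC[C@H]1O)C)CCC1=CCOC1=O.O=C(C(C)C)[OH:7].c1[n:1]ccc(N(C)C)c1`.

B: Which atoms do the labels pick out?

A: The substrate has two hydroxyl groups. O5 belongs to the primary one, on the methylene group attached to a quaternary ring carbon, and H5 is its hydrogen. The cation bears an acetyl group on ring nitrogen N1, with C8 as the carbonyl carbon. O7 is an oxygen of the isobutyrate. O5-C8 forms and C8-N1 breaks, while O5-H5 breaks and H5-O7 forms.

A: As drawn, the step is an acyl transfer from an acyl pyridinium ion to an alcohol, with a carboxylate taking the proton.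

B: What would somebody reason from that alone?

A: The forecaster was shown the drawings, the changing bonds, the method and what was asked, but no number. It reasoned that strong Coulomb attraction would bind the carboxylate to the cation and leave it less basic. The amino group should also stabilise the cation and raise the barrier slightly. The forecaster judged the acetyl carbon very electrophilic and the leaving group excellent. It expected the barrier to be mostly the cost of reorganising the ion pair and pyramidalising C8.

B: And the bond to the pyridine nitrogen?

A: The forecaster reasoned that a stable tetrahedral adduct with a full pyridinium leaving group was unlikely to persist. C8-N1 should therefore be clearly stretched at the saddle point.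

B: The proton?

A: The forecaster argued that the forming bond to C8 would make O5 more acidic. O5-H5 should therefore stretch well past its usual length, with the proton going over to O7.

B: How high does the barrier lie, then?

A: Counting starts at the starting minimum, in gas-phase electronic energy; at the start of the path the molecules lie together as one complex. The origin of the structures and energies is the neural network potential OrbMol v2. The potential approximates ωB97M-V/def2-TZVPD. A small network taught on similar steps at the potential's target DFT level corrected each electronic energy. For this step the calculation returns an 11.3 kcal/mol barrier, and the blind forecast of 12.5 kcal/mol for the barrier came out 1.2 kcal/mol too high. The barrier counts from a single conformer and arrangement of the partners, and a lower one is not ruled out.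

B: And the energy of the whole step?

A: The step carries a -19.1 kcal/mol reaction energy, between the two end minima, where the products lie together as one complex.

B: What does the saddle point look like?

A: GFN2-xTB supplied the Wiberg bond orders. The computed geometry has O5-C8 of length 1.99 Å at the saddle point, next to an O5-C8 distance of 1.35 Å at the end of the path. On the acceptor side it shows H5-O7 of length 1.19 Å in the transition structure, next to an H5-O7 distance of 0.98 Å at the product end. In bond orders the picture is a bond order of 0.31 for O5-C8 at the transition state and a bond order of 0.45 for H5-O7.

B: Now the bond to N1.

A: The acetyl pyridinium cation in the reactant shows C8-N1 at 1.46 Å at the reactant end of the path. The bond carries a bond order of 0.82 for C8-N1 at the transition state. The computed structure shows a C8-N1 separation of 1.53 Å at the saddle, and the guess of 1.80 Å for C8-N1 was 0.27 Å too long.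

B: And the hydroxyl bond?

A: The hydroxyl group of the reactant shows O5-H5 measuring 1.00 Å at the reactant end of the path. Next comes a bond order of 0.38 for O5-H5 at the saddle point. Beside it stands an O5-H5 distance of 1.22 Å in the transition structure, and the guess of 1.20 Å for O5-H5 ended up 0.02 Å too short. Electronic energies include no zero-point energy, and a hydrogen moves in this step. A hydrogen bond that is not drawn joins a hydroxyl hydrogen of the substrate that stays on its atom to O5 at the start and at the transition state. The drawing leaves out a hydrogen bond from a hydroxyl hydrogen that stays on its atom to N1, present at the end. At the end of this path the pyridine has left the carbon; a shallow tetrahedral adduct on the way is not ruled out at the reference level.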